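The forecaster had in front of it only the drawn structures, the list of bonds that change, and the method to be used. It had no energy, no distance and no charge from the calculation. The reactant is `C1=N[CH2:4][C@@H:5]([OH:6])CO1`, a six-membered ring that carries a hydroxyl group on C5. The product is `C(=N/[CH3:4])/OC[CH:5]=[O:6]`, an open chain with an aldehyde at one end and a methyl group on nitrogen at the other. Read side by side, the two drawings say what has to change. C5-C4 breaks, and that opens the ring. O6-H6 breaks, and C4-H6 forms, so the hydroxyl hydrogen of the reactant is a methyl hydrogen in the product. O6-C5 rises to a double bond. The reacting atoms H6, O6, C5 and C4 make a ring of four.

From that small ring the forecaster reasoned that the hydrogen would have to bridge oxygen and carbon at a sharp angle. It reasoned that the ring carbon-carbon bond should be stretched a good deal before the hydrogen could reach the carbon. A four-centre transfer of this kind was expected to cost much more than a six-membered one would. Against that, the forecaster thought that the nitrogen next to C4 would spread out the negative character developing on that carbon, and that this should take something off the cost. It also expected the oxygen on C5 to help the coming carbonyl group as the bond to C4 weakened. Weighing the tight geometry against a product that it expected to lie somewhat above the reactant, the forecaster judged that the transition state should be central. It pictured the carbon-carbon bond as clearly stretched there, and it expected the new bond from carbon to hydrogen to be partly made but long. Those were the grounds for its figures for the barrier and for the two distances.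

The energies at ωB97X-D3/def2-TZVP are enthalpies in the gas phase, each side as the set optimised it: the energies and the saddle point come from the data set of Grambow, Pattanaik and Green, which checked that the motion of the imaginary mode fits the bonds that change and reports no path followed down from the saddle point. Ours, at B3LYP-D3(BJ)/def2-SVP on the set's geometries, are the bond orders (Wiberg, IAO basis), the IAO charges and any energy named at that level.

At the saddle point the four-membered ring has 1.35 Å for C4-H6 and 1.38 Å for O6-H6 and 1.92 Å for C5-C4 at the transition state. For reference, the calculation gives C5-C4 at 1.52 Å in the reactant and O6-H6 at 0.96 Å. The finished methyl group has C4-H6 at 1.09 Å in the product. The bond orders put figures on the same picture: the calculation gives a C4-H6 bond order of 0.28 at the transition state and a C5-C4 bond order of 0.44. On the bond from oxygen to hydrogen and the new bond to carbon: O6-H6 is further along than C4-H6 at the transition state. On the shares of change: O6-H6 has made 77% of its change in bond order at the transition state, and C4-H6 has made 29% of its change in bond order. For the ring bond, C5-C4 has made 55% of its change in bond order. Across the three, the three forming and breaking bonds have made 54% of their change in bond order on average.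

The charges speak to the forecaster's point about C4. The calculation gives -0.17 e on C4 in the reactant and -0.29 e on C4 at the transition state. On the oxygen it gives -0.54 e on O6 in the reactant and -0.65 e on O6 at the transition state.

Now the energies. The calculation gives a barrier of 87.6 kcal/mol above the reactant. Between reactant and product it gives a reaction energy that comes to 17.8 kcal/mol. For the back reaction it gives a 69.8 kcal/mol reverse barrier above the product.

That leaves the verdicts, item by item. On the height of the barrier: the blind forecast of 63.0 kcal/mol for the barrier came out 24.6 kcal/mol too low. On the character of the saddle point: the blind forecast that the transition state would be central holds: the saddle point is central. On the new bond to hydrogen: the blind forecast of 1.40 Å for C4-H6 at the transition state came out 0.05 Å too long, which counts as a hit. On the ring bond that opens: the forecast of 2.05 Å for C5-C4 came out 0.13 Å too long, which counts as a hit.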